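Two groups sit on the reacting atoms of this step, one on each molecule. In the ketene `C[CH:4]=[C:6]=O`, C4 carries a methyl group and a hydrogen and is doubly bonded to C6, and C6 is in turn doubly bonded to an oxygen atom that stays on it as the carbonyl oxygen of the product. In the aldehyde `CC(C)[CH:5]=[O:8]`, C5 carries an isopropyl group and a hydrogen and is doubly bonded to O8. The product `CC(C)[C@@H:5]1[O:8][C:6](=O)[C@H:4]1C` is a lactone with a four-membered ring. Two bonds must form to make it: C4-C5 forms and C6-O8 forms. Meanwhile C4-C6 drops to a single bond and C5-O8 drops to a single bond. The methyl group and the isopropyl group end up on adjacent ring atoms, C4 and C5.

What should such a pairing do? The forecaster reasoned that C6 would be the electrophilic site of the ketene and that C4 would carry the nucleophilic character. On the aldehyde, O8 should be the nucleophile and C5 the electrophile. O8 should therefore reach C6 at first contact. C4-C5 should then close as the ketene fragment rotated. The forecaster concluded that the path would run in two stages through one saddle. The forecaster judged that the transition state would be central. The barrier should be paid for by twisting the alkene-like pi bond of the ketene out of conjugation and by aligning the two molecules.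

The path can now be followed from the reactant end. Unless something else is named, an energy here is an electronic energy at B3LYP-D3(BJ)/def2-SVP in the gas phase, and a barrier is counted from the complex of the two partners. The bond orders are of Wiberg's kind, in the IAO basis and the charges are IAO charges. Near the reactant end of the path the eye goes to the two atom pairs that are to join, and at 2% of the stretch of the path in which the bonds change the electronic energy at B3LYP-D3(BJ)/def2-SVP in the gas phase is 11.9 kcal/mol above the complex of the two partners, with C4-C5 at 2.72 Å (bond order 0.04), C6-O8 at 2.26 Å (0.08).

Where on this path does the saddle point lie? The transition state lies at 35% of the stretch of the path in which the bonds change. The blind forecast that the transition state would be central does not hold: judged by how far the bond changes have come, the transition state is early.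

The height of that saddle comes next. The calculation finds a barrier in electronic energy above the complex of the two partners at B3LYP-D3(BJ)/def2-SVP in the gas phase that comes to 23.0 kcal/mol. Beside it stands a barrier in electronic energy above the complex of the two partners at ωB97M-V/def2-TZVP//B3LYP-D3(BJ)/def2-SVP in the gas phase that comes to 25.6 kcal/mol. For the height of the climb, the blind forecast of 32.0 kcal/mol for the barrier in electronic energy above the complex of the two partners at B3LYP-D3(BJ)/def2-SVP in the gas phase was 9.0 kcal/mol too high.

Then the two new bonds. Do they change together, or one after the other? C6-O8 reaches half of its change at 36% of the stretch of the path in which the bonds change, and C4-C5 reaches half of its change at 46% of that stretch. The blind forecast that C6-O8 would change before C4-C5 along the path has the numbers leaning its way: they put C6-O8 ahead, though not by enough on every measure for a firm call.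

Toward the product end the same two atom pairs are again what to look at, and at 74% of the stretch of the path in which the bonds change the electronic energy at B3LYP-D3(BJ)/def2-SVP in the gas phase is 4.9 kcal/mol above the complex of the two partners, with C4-C5 at 1.88 Å (bond order 0.81), C6-O8 at 1.40 Å (0.93). As to the profile as a whole, the blind forecast that the path would run in two stages does not hold: the path has a single stage.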